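The bonds to find in `O=[C:4]1[CH2:9][CH2:1][C@@H:5]1c1ccncc1>>O=[C:4]=[CH2:9].c1cc([CH:5]=[CH2:1])ccn1` are C9-C1 and C5-C4. As drawn, from left to right, this step is a [2+2] cycloreversion of a cyclobutanone to a ketene and an alkene.

The starting material, `O=[C:4]1[CH2:9][CH2:1][C@@H:5]1c1ccncc1`, is a cyclobutanone: a four-membered ring of carbons with a ketone in it and a pyridine ring attached to it. Walking round the ring from the ketone carbon gives C4, C9, C1, C5 and back to C4. C4 carries the carbonyl oxygen. C9 and C1 are the two methylene groups, side by side, with C9 joined to C4 and C1 joined to C5. Both bear hydrogens alone. C5 is the one ring carbon with a carbon substituent outside the ring: it carries one hydrogen and the pyridine ring, and it is drawn as a stereocentre. The pyridine ring is joined through the carbon opposite its nitrogen.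

C9-C1 breaks, and that is the bond between the two methylene groups. C5-C4 breaks, and that is the bond between the ketone carbon and the carbon bearing the pyridine ring. These two bonds are opposite edges of the ring, so the ring comes apart into two fragments of two carbons each. One molecule goes in and two come out, and no pair of atoms gets a new connection.

The two remaining ring bonds are the ones that change in kind. C9-C4 rises to a double bond, and the fragment holding C4, C9 and the oxygen leaves as the ketene `[CH2:9]=[C:4]=O`. In it, C4 stands between the oxygen and C9, with a double bond to each, and C9 keeps its two hydrogens. C1-C5 rises to a double bond, and that fragment is the alkene `[CH2:1]=[CH:5]c1ccncc1`. In it, C1 is the methylene end, while C5 keeps its hydrogen and its pyridine ring, which is now bonded directly to a carbon of the double bond. The drawn stereocentre at C5 is gone in the alkene. No atom carries a formal charge on either side of the arrow, and none of the bonds inside the pyridine ring changes as drawn.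

Counted from the minimum at the reactant end of the path, the energies are electronic, at B3LYP-D3(BJ)/def2-SVP in the gas phase; how far a bond has come is measured by the share made of its change in Wiberg bond order from end to end of the path. 51.9 kcal/mol up to the saddle point, +19.7 kcal/mol from end to end of the path. At the saddle point C9-C1 measures 2.39 Å (bond order 0.36) and C5-C4 measures 1.84 Å (bond order 0.51). There the two breaking bonds have come 54% of their way on the mean; in its class, 34 steps computed alike, the median is 52% and eight of ten lie between 49% and 56%: this step lies inside that span. Cut in two at their median reaction energy, +22.7 kcal/mol, these steps stand so: the less uphill half has its saddle points at a median of 52%, the other half at 53%: within a point of each other: in this class the two halves do not part; this step is of the less uphill half. Three classes computed alike, in the order of their median reaction energies, each with that median and with the median of how far the bonds have come at its saddle points: a 1,3-dipolar cycloaddition of a nitrile ylide to an alkyne, 47 steps: -91.4 kcal/mol, 16%; a 1,3-dipolar cycloaddition of a nitrone to an alkene, 397 steps: -20.2 kcal/mol, 39%; this step's class, 34 steps: +22.7 kcal/mol, 52%. Over the steps of this step's class the bond in C9-C1's place is the further along at the saddle point in 97 of every 100, the one in C5-C4's place in 0; in 3 the two are level or no call can be made; in this step C9-C1 is the further along. On a next step of this step's class allow for 4 points to either side of the class's median: eight of ten or more of its steps lie within that.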